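Step to keep straight, structures on the table: `[cH:6]1[cH:2][n:7][n:1][cH:10][n:8]1.C=CC(=O)[CH:4]=[CH2:5]>>C=CC(=O)[C@H:4]1[C@@H:10]2[N:1]=[N:7][C@@H:2]([CH:6]=[N:8]2)[CH2:5]1`. On the left stand the triazine ring and the ketone with two vinyl arms. The ring holds three nitrogens, N1, N7 and N8, and three carbons, C2, C6 and C10, and each of these carbons carries one hydrogen. C2 has N7 on one side and C6 on the other. C10 sits between N1 and N8, so it has two nitrogen neighbours where C2 has one. N1 and N7 are bonded to each other, and N8 stands alone between C6 and C10. C2 and C10 lie opposite each other in the ring: two ring atoms separate them along either path, N7 and N1 one way, C6 and N8 the other.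

On the ketone, C4 is the vinyl carbon bonded directly to the carbonyl carbon, and C5 is its methylene end. The other vinyl arm stays on the carbonyl carbon and stands unchanged in the product.

Now what the drawing demands. Two bonds form, C2-C5 and C10-C4, so the methylene end C5 goes to C2, and C4, the carbon next to the carbonyl, goes to C10, the ring carbon between two nitrogens. No bond breaks as drawn. The product is bicyclic, with C2 and C10 as bridgeheads and three two-atom bridges between them: N7 and N1, C6 and N8, C5 and C4. Every ring in that cage has six atoms, and the ketone stays attached through C4, right next to C10.

Each number in a solvent rests on single points at the gas-phase geometries, in electronic energy at B3LYP-D3(BJ)/def2-SVP, and is set against the gas phase; the barrier is counted from the complex of the two partners; up to 0.5 kcal/mol counts as about the same. The calculation gives the step a barrier of 19.7 kcal/mol in the gas phase. Acetonitrile lowers the barrier by 1.1 kcal/mol in the conductor-like model and lowers it by 0.5 kcal/mol in SMD: the second counts as about the same as in the gas phase. Toluene lowers the barrier by 0.5 kcal/mol in the conductor-like model and raises it by 0.6 kcal/mol in SMD: the first counts as about the same as in the gas phase. Of the two solvents in the conductor-like model, acetonitrile gives the lower barrier, by 0.6 kcal/mol. The charges are IAO charges. The labelled atoms are, as drawn, the six ring atoms C2, C6, N7, N1, C10 and N8 and the two vinyl carbons C4 and C5: C2-C5 and C10-C4 form, C5-C4, C2-N7, N1-C10, C6-C2 and C10-N8 drop to single bonds, and N7-N1 and C6-N8 rise to double bonds. The labelled atoms bear about as much charge, whatever its sign, at the transition state as at the reactant end of the path. Of every 100 steps computed alike whose labelled atoms bear about as much charge, signs aside, at the transition state, acetonitrile in the conductor-like model lowers the barrier in 51, leaves it about the same in 33 and raises it in 16: this step is one of the 51 with the lower barrier; in SMD acetonitrile leaves this step's barrier about the same.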